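Which bonds have to be made and broken in `C1COC([C:1]#[C:5][CH2:2][O:6][CH:4]=[CH2:7])O1>>C1COC([C:1]([CH2:7][CH:4]=[O:6])=[C:5]=[CH2:2])O1`? One bond forms: C7-C1, which joins the terminal methylene carbon of the vinyl group to the alkyne carbon that carries the dioxolane ring. One bond breaks: O6-C2, which links the ether oxygen to the methylene carbon next to the alkyne.

What happens to the bonds in between? C4-O6, a single bond in the reactant, rises to a double bond and becomes the carbonyl of an aldehyde. C7-C4 drops to a single bond, so the vinyl group is gone. C2-C5 rises to a double bond. C5-C1 is a triple bond as drawn in the reactant and a double bond as drawn in the product.

What do these changes build? The reactant `[CH2:7]=[CH:4][O:6][CH2:2][C:5]#[C:1]C1OCCO1` is an ether with a vinyl group on one side of O6 and a chain leading to the alkyne on the other. The product `[CH2:2]=[C:5]=[C:1]([CH2:7][CH:4]=[O:6])C1OCCO1` is an allene: C1, C5 and C2 make up its three carbons, with C5 at the centre and C2 as the methylene end. C1 carries the dioxolane ring and also a two-carbon arm, C7 and then C4, which ends in the aldehyde. The dioxolane ring has five atoms, two of them oxygen, and stands as drawn on both sides of the arrow.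

How do the reacting atoms connect? In the reactant they form an open chain that runs C1, C5, C2, O6, C4, C7, and the new bond joins the two ends of that chain. At the saddle point these reacting atoms form a ring of six atoms. All six bond changes belong to the same step. How high is the saddle point of this step?

Each number in a solvent rests on single points at the gas-phase geometries, in electronic energy at B3LYP-D3(BJ)/def2-SVP, and is set against the gas phase; the barrier is counted from the minimum at the reactant end of the path; up to 0.5 kcal/mol counts as about the same. For this rearrangement the calculation finds a barrier of 24.7 kcal/mol in the gas phase.

Acetonitrile raises the barrier by 0.9 kcal/mol in the conductor-like model and raises it by 0.9 kcal/mol in SMD.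

Toluene raises the barrier by 0.5 kcal/mol in the conductor-like model and raises it by 0.3 kcal/mol in SMD: both count as about the same as in the gas phase.

In the conductor-like model the barrier comes out about the same in acetonitrile and in toluene: 0.4 kcal/mol apart.

By charge is meant the IAO charge. The labelled atoms are the alkyne carbons C1 and C5, the methylene carbon C2, the ether oxygen O6 and the vinyl carbons C4 and C7, and at them C7-C1 forms, O6-C2 breaks, C4-O6 and C2-C5 rise to double bonds, C7-C4 drops to a single bond and C5-C1 goes from a triple to a double bond.

At the transition state the labelled atoms bear 0.18 e more charge, signs aside, than at the reactant end of the path. In every 100 steps computed alike whose labelled atoms bear over 0.10 e more charge, signs aside, at the transition state, acetonitrile in the conductor-like model lowers the barrier in 64, raises it in 16 and leaves it about the same in 20: this step belongs to the 16 with the higher barrier; in SMD acetonitrile raises this step's barrier.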